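Notes to self on what "the barrier" means for one saddle point. The drawing comes first: `C[C:4](=[S:8])[O:1][c:5]1ccccc1C1OCCO1>>C[C:4]([S:8][c:5]1ccccc1C1OCCO1)=[O:1]`. On the left, C4 carries a methyl group, a double bond to S8 and a single bond to O1. O1 in turn sits on C5, a carbon of a benzene ring. The ring carbon next to C5 bears a five-membered ring with two oxygens, attached through the carbon between those two oxygens. On the right, the methyl group is still on C4, O1 is doubly bonded to C4, and S8 links C4 to C5.

The step drawn here, read from left to right, is a 1,3 shift of an aryl group from oxygen to sulfur in O-aryl thiono compounds.

Reading the two sides against each other, C5-S8 is the new bond and C5-O1 is lost. O1-C4 rises to a double bond and C4-S8 drops to a single bond.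

What do I need to pin down? How high is the saddle point? Counted from where? Does the number move when the same geometries go to other levels? Does it move once a continuum surrounds the molecule?

Here the level is ωB97M-V/def2-TZVP//B3LYP-D3(BJ)/def2-SVP in the gas phase, energies are told in electronic energy and a barrier is measured from the reactant at its lowest located minimum, save where something else is named. The climb to the saddle point comes out as a 43.6 kcal/mol barrier above the reactant at its lowest located minimum, in electronic energy at ωB97M-V/def2-TZVP//B3LYP-D3(BJ)/def2-SVP in the gas phase.

Now the zero. This path has a minimum at its reactant end, and that minimum is a starting point of its own. From there the calculation finds a 42.2 kcal/mol barrier above the minimum at the reactant end of the path, in electronic energy at ωB97M-V/def2-TZVP//B3LYP-D3(BJ)/def2-SVP in the gas phase. Both numbers belong to one saddle point, so each gets written down with its zero.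

Next, the levels, all on fixed geometries.

On the geometries optimised at B3LYP-D3(BJ)/def2-SVP, the saddle point's and those of the minima on both sides, the barrier in electronic energy above the reactant at its lowest located minimum in the gas phase comes to 41.6 kcal/mol at B3LYP-D3(BJ)/def2-SVP, 41.3 kcal/mol at B3LYP/6-31G(d), 41.0 kcal/mol at B3LYP-D3(BJ)/6-31G(d), 44.2 kcal/mol at ωB97X-D/def2-TZVP and 43.6 kcal/mol at ωB97M-V/def2-TZVP.

Each of these can be held against the one that made the geometries. For the first comparison, going from B3LYP-D3(BJ)/def2-SVP to B3LYP/6-31G(d)//B3LYP-D3(BJ)/def2-SVP, in electronic energy in the gas phase, moves the barrier, counted from the reactant at its lowest located minimum, by 0.3 kcal/mol: the two values count as about the same. For the second, going from B3LYP-D3(BJ)/def2-SVP to B3LYP-D3(BJ)/6-31G(d)//B3LYP-D3(BJ)/def2-SVP, in electronic energy in the gas phase, moves the barrier, counted from the reactant at its lowest located minimum, by 0.6 kcal/mol: the two values count as about the same. For the third, going from B3LYP-D3(BJ)/def2-SVP to ωB97X-D/def2-TZVP//B3LYP-D3(BJ)/def2-SVP, in electronic energy in the gas phase, raises the barrier, counted from the reactant at its lowest located minimum, by 2.6 kcal/mol.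

Then the continuum question, with four models to go through. Starting with the first, the barrier, counted from the reactant at its lowest located minimum, moves by 0.0 kcal/mol on the way from the gas phase into a conductor-like polarizable continuum model of acetonitrile, at B3LYP-D3(BJ)/def2-SVP, in electronic energy: the two values count as about the same. Second, the barrier, counted from the reactant at its lowest located minimum, moves by 0.0 kcal/mol on the way from the gas phase into the SMD (solvation model based on density) continuum model of acetonitrile, at B3LYP-D3(BJ)/def2-SVP, in electronic energy: the two values count as about the same. Third, the barrier, counted from the reactant at its lowest located minimum, moves by 0.0 kcal/mol on the way from the gas phase into a conductor-like polarizable continuum model of toluene, at B3LYP-D3(BJ)/def2-SVP, in electronic energy: the two values count as about the same. Fourth, the barrier, counted from the reactant at its lowest located minimum, moves by 0.1 kcal/mol on the way from the gas phase into the SMD (solvation model based on density) continuum model of toluene, at B3LYP-D3(BJ)/def2-SVP, in electronic energy: the two values count as about the same.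

Where does the step lead? The geometry's own functional and basis give the first answer, and one further number goes beside it.

The step has a reaction energy that comes to -11.6 kcal/mol between the minima at the two ends of the path, in electronic energy at B3LYP-D3(BJ)/def2-SVP in the gas phase.

The path shows a reaction energy that comes to -12.8 kcal/mol between the minima at the two ends of the path, in electronic energy at ωB97M-V/def2-TZVP//B3LYP-D3(BJ)/def2-SVP in the gas phase.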